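A: How high is the barrier for this molecule?

B: Begin with the drawing: `c1[c:9]([F:2])[c:8]([c:1](cc1)[F:10])-[c:3]1[c:4](nc(c([n:7]1[CH2:5]C(C)C)=O)-n1ccc(C)n1)[Cl:6]`. The neural network potential OrbMol v2 yielded the geometries and energies. The bond C3-C8 joins a pyrazinone ring to a phenyl ring with fluorine on both ortho positions. C3 sits on the pyrazinone ring between C4 and N7, and C8 sits on the phenyl ring between C1 and C9. No bond forms or breaks: this is a turn about the bond that joins two aromatic rings, by way of the flat form.

A: What stands beside that bond?

B: Of the four atoms beside the axis, C4 bears a chlorine, N7 bears a methylene carbon, C9 bears a fluorine and C1 bears a fluorine.

A: Tell me the forecast made from the drawing alone.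

B: The forecaster saw groups on every ortho position and judged the flat form badly crowded. At the start the rings were placed almost perpendicular, as conjugation seemed a poor reward against that clash. The forecaster allowed only a small tilt, drawn from the unequal size of the chlorine and the methylene and from a weak lean of H5 towards a fluorine. In the flat form the fluorine on C1 was pictured pressed against the chlorine, with their lone pairs repelling, and the fluorine on C9 pressed against the methylene. Some relief was granted, as the chain could turn a hydrogen rather than its isopropyl branch towards the fluorine, fluorine was small, and both rings could bend, splay and pucker. The forecaster still placed the barrier far above that of a less substituted bond, yet below what larger groups on the phenyl ring would give.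

A: Now the calculation. What does the top of the turn look like?

B: At the transition state C4 faces C1 and N7 faces C9. The twist of one ring against the other reads 7° at the transition state, against about 70° in the form it leaves and about 70° in the form it reaches. The torsion C4-C3-C8-C9 measures 179° at the saddle point.

A: How tight are the contacts there?

B: Where C4 passes C1, Cl6···F10 closes to 2.65 Å in the transition state. Where N7 passes C9, H5···F2 closes to 2.20 Å at the saddle. The angle N7-C3-C8 reads 119° in the transition structure, against 120° in the form it leaves and 120° in the form it reaches. C3-C8 keeps the value 1.48 Å from start to end.

A: What stands behind these geometries?

B: The potential imitates ωB97M-V in def2-TZVPD.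

A: And how did the forecast do on the starting shape?

B: For the twist at the start the guess came to 84°, about 14° too wide.

A: So how high is it?

B: Barriers count from the starting minimum, in gas-phase electronic energy. The end lies at 0.0 kcal/mol against the start, which counts as level. The turn takes a climb of 32.4 kcal/mol to the saddle point. The path began from a single initial conformer. For the barrier the forecast was 21.0 kcal/mol, 11.4 kcal/mol too low.

A: What of a turn the other way round?

B: One ring is symmetric about the axis in the drawing, so a turn in the opposite sense brings equivalent atoms together; it was not computed.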